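`CO[C:8]1=[N:6][C@H:2](c2ccccc2)[CH2:5]1`

C5-C2 breaks, C5-C8 rises to a double bond, N6-C2 rises to a double bond, and C8-N6 drops to a single bond. These are all the bond changes in this step. No atom comes in or leaves, and no hydrogen changes its atom, so reactant and product are isomers.

The reactant is `CO[C:8]1=[N:6][C@H:2](c2ccccc2)[CH2:5]1`, a ring of four atoms: three carbons and one nitrogen. Going round it from the methoxy group, C8 carries that group through its oxygen and is double-bonded to N6. N6 has no substituent, only its two ring neighbours, C8 and C2. C2 carries a phenyl group and one hydrogen, and the drawing gives it a defined configuration. C2 is joined to C5, a methylene carbon with two hydrogens, and C5 is bonded back to C8. The methoxy group and the phenyl group therefore stand on opposite corners of the ring, with N6 and C5 on the two corners between them.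

The product is `CO[C:8](/[N:6]=[CH:2]/c1ccccc1)=[CH2:5]`, an open chain in which the four former ring atoms run in the sequence C5, C8, N6, C2. C5 is a terminal methylene group with its two hydrogens. C8 is an inner carbon of the chain, bonded to C5 and N6, and it still carries the methoxy group. N6 links C8 to C2. C2 stands at the other end of the chain with its phenyl group and its one hydrogen, and the drawing shows its double bond to N6 in the (E) form. C2 has three neighbours in the product, and the drawing gives it no configuration there.

For this reaction's class there is a card, counted over 41 reactions that we computed ourselves; as drawn, each is a four-electron ring opening of a 1-azetine, and each has a path that joins its two ends; all of them are computed here along the path that forms the new carbon-nitrogen double bond in the (E) form, and start from a 2-methoxy-1-azetine with a group at position 4. The level is ωB97M-V/def2-TZVP//B3LYP-D3(BJ)/def2-SVP in the gas phase, the energies are electronic, and a barrier counts from the minimum at the reactant end of the path. From 27.7 kcal/mol to 38.9 kcal/mol run the middle eight tenths of the card's barriers; the median of all is 34.8 kcal/mol. How far such an estimate carries, the members show: left out in turn and given the median of the others, they are missed by 2.9 kcal/mol on the mean; for 54% of them the estimate lies within two kcal/mol. Made without this reaction, the estimate is 34.8 kcal/mol. The barrier from the calculation itself is 33.5 kcal/mol. This barrier lies inside the span in which eight of ten of the card's barriers lie. The estimate missed by 1.3 kcal/mol, too high; that is smaller than the card's mean error of 2.9 kcal/mol. At the saddle point, C5-C2: between 2.12 Å and 2.17 Å in eight of ten of the card's reactions, 2.16 Å by the card's estimate, 2.16 Å in the calculation. The saddle point is central, judged by how far the bond changes have come.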